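`c1cc([C@@H:2]2[CH:5]=[CH:1][CH2:6][N:9]=[N:3]2)co1>>c1cc(/[CH:2]=[CH:5]\[CH:1]=[CH2:6])co1.[N:3]#[N:9]`

`C[Si](C)(C)C[C@H:2]1[CH:5]=[CH:1][CH2:6][N:9]=[N:3]1>>C[Si](C)(C)C/[CH:2]=[CH:5]\[CH:1]=[CH2:6].[N:9]#[N:3]`

The two reactions drawn here belong to one class: read from left to right, each is a retro-Diels-Alder loss of dinitrogen from a 3,6-dihydropyridazine to a diene.

What stays the same in the 3-furyl member and the (trimethylsilyl)methyl member is the ring and every labelled atom on it. Each reactant is a six-membered ring that holds one nitrogen-nitrogen double bond and one carbon-carbon double bond. Going round the ring, the atoms run C2, C5, C1, C6, N9, N3, with the carbon-carbon double bond between C5 and C1 and the nitrogen-nitrogen double bond between N9 and N3. C6 is a methylene carbon, and C2 carries one hydrogen and the varied group. Two bonds break in each reaction: C2-N3 and C6-N9 are lost. As drawn, C5-C1 drops to a single bond, C2-C5 and C1-C6 each rise to a double bond, and N9-N3 rises to a triple bond. The products are dinitrogen and an open-chain diene whose four carbons run C2, C5, C1, C6. The one group that is changed stands on C2, an atom of a breaking bond. In the 3-furyl member, C2 bears a furan ring, joined through a ring carbon; in the (trimethylsilyl)methyl member, C2 bears a methylene carbon that carries a silicon atom with three methyl groups. In each diene that group stands on C2, at one end of the chain.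

One set of geometries, from B3LYP-D3(BJ)/def2-SVP, serves both levels; no lower barrier is named where the two lie within 1.0 kcal/mol; either member's barrier starts from the reactant at its lowest located minimum; the kind of energy and the medium stay the same throughout: electronic energy, in the gas phase.

For the 3-furyl member the barrier at B3LYP-D3(BJ)/def2-SVP is 8.5 kcal/mol, for the (trimethylsilyl)methyl member it is 12.5 kcal/mol: the 3-furyl member has the lower one, by 4.0 kcal/mol.

At B3LYP-D3(BJ)/def2-TZVP, the 3-furyl member has a barrier of 7.2 kcal/mol and the (trimethylsilyl)methyl member one of 9.9 kcal/mol, a gap of 2.7 kcal/mol with the 3-furyl member as the lower.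

With the change of level the 3-furyl member's barrier moves by -1.3 kcal/mol and the (trimethylsilyl)methyl member's by -2.6 kcal/mol; the gap, the (trimethylsilyl)methyl member's barrier less the 3-furyl member's, goes from +4.0 kcal/mol to +2.7 kcal/mol: a move of 1.3 kcal/mol.

Taking the counted pairs of the class together, 315 pairs of 253 reactions, barriers move by 1.6 kcal/mol in the median, gaps by 0.3 kcal/mol, each taken without its sign; in eight of ten pairs the gap moves by 0.7 kcal/mol at most; among the 144 pairs with a called gap at B3LYP-D3(BJ)/def2-SVP the order is the same at B3LYP-D3(BJ)/def2-TZVP for 123, the other way round for none and too close to call for 21; the count holds this pair too.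

For a further pair of this class, take the gap at B3LYP-D3(BJ)/def2-SVP as the estimate of the gap at B3LYP-D3(BJ)/def2-TZVP, usually to within 0.7 kcal/mol; against a gap's 0.3 kcal/mol, a barrier's own median move is 1.6 kcal/mol: twice as much or more; how true either level is lies outside these numbers.

This pair's own move of the gap, 1.3 kcal/mol, lies beyond the 0.7 kcal/mol of eight in ten; the pair's order holds: the 3-furyl member has the lower barrier at B3LYP-D3(BJ)/def2-SVP and at B3LYP-D3(BJ)/def2-TZVP.

How often such an estimate holds was counted on some computed cases of the class; for further cases it may hold less often.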